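In `CCOc1ccc[c:1]([O:4][C:2](SC)=[S:5])c1>>CCOc1ccc[c:1]([S:5][C:2](SC)=[O:4])c1`, the bond to be made is C1-S5 and the bond to be broken is C1-O4.

As drawn, from left to right, this step is a 1,3 shift of an aryl group from oxygen to sulfur in O-aryl thiono compounds.

What is the reactant? It is a dithiocarbonate on a benzene ring. C1 is a ring carbon, and an ethoxy group stands meta to it. C1 carries O4 through a single bond, and O4 links the ring to C2.

What sits at C2? It has three neighbours: O4 by a single bond, S5 by a double bond, and the sulfur of a methylthio group by a single bond. S5 is a terminal sulfur, and C2 is its one neighbour.

How are the reacting atoms connected in the reactant? C1, O4, C2 and S5 form an open chain, with the ring carbon at one end and S5 at the other.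

What is new in the product, `CCOc1ccc[c:1]([S:5][C:2](=[O:4])SC)c1`? C1-S5 ties the ring directly to S5. C2-S5 drops to a single bond, and O4-C2 rises to a double bond. S5 now bridges the ring and C2, and O4 is a carbonyl oxygen bonded to C2 alone.

Harmonic frequencies, geometries and energies all come from B3LYP-D3(BJ)/def2-SVP; an ideal gas, 1 atm, 298.15 K; both barriers are heights above the reactant at its lowest located minimum; throughout this class one molecule passes through the saddle point. A Gibbs free energy of activation adds to the electronic barrier the changes in zero-point energy, thermal enthalpy and, times minus the temperature, entropy. In electronic energy the barrier is 41.5 kcal/mol, in free energy 40.0 kcal/mol: this step's correction comes to -1.5 kcal/mol. 253 of this class's steps give a median correction of -1.1 kcal/mol; their middle four fifths span -1.8 kcal/mol to -0.4 kcal/mol; the step told here lies inside that range. With 1.1 kcal/mol taken off, the electronic barrier met the barrier in free energy within 0.7 kcal/mol in at least four of five counted steps; the same serves for a further step of the class. Here: 41.5 kcal/mol less 1.1 kcal/mol leaves 40.4 kcal/mol, against 40.0 kcal/mol computed: 0.4 kcal/mol apart, inside the margin.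

How often such an estimate holds was counted on some computed cases of the class; for further cases it may hold less often.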